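The ring of atoms in which the bonds change belongs to this reaction: `O=[N+]([O-])c1cccc([S@@:7]([CH2:4][CH:9]=[CH2:3])=[O:6])c1>>O=[N+]([O-])c1cccc([S:7][O:6][CH2:3][CH:9]=[CH2:4])c1`. At the saddle point the reacting atoms S7, O6, C3, C9 and C4 form a ring of five atoms. As drawn, from left to right, this step is a [2,3]-sigmatropic rearrangement of an allylic sulfoxide or selenoxide (the Mislow-Evans type).

What is the reactant? It is an allyl aryl sulfoxide. S7 is joined to O6, drawn with a double bond, to the benzene ring, and to C4, the saturated methylene carbon of the allyl group. From C4 the chain runs to C9 and on to C3, and the double bond of the chain lies between C9 and C3. S7 carries a stereo mark as drawn.

What is the product? It is an isomer of the reactant, with the same benzene ring still on S7. S7 now has a single bond to O6, and O6 is joined to C3, which has become the saturated methylene carbon of the allyl group. C4 is now the methylene end of the double bond. S7 carries no stereo mark in this structure.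

Which bonds change? One bond forms: C3-O6 is the new bond. One bond breaks: C4-S7 is lost. Within the chain, C9-C4 rises to a double bond, while C3-C9 drops to a single bond. S7-O6 also drops to a single bond. The allyl group therefore changes both its partner and its point of attachment: it hangs on S7 through C4 in the reactant and on O6 through C3 in the product.

What do the reacting atoms bear? C3 and C4 each carry two hydrogens, and C9 carries one hydrogen. The allyl chain has no further substituent. O6 bears nothing beyond its bonds within the ring of reacting atoms. S7 bears the benzene ring directly, the one group outside that ring of atoms which is attached to a reacting atom and is larger than a hydrogen. The nitro group stands on the benzene ring, meta to S7.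

Counted from the minimum at the reactant end of the path, the energies are electronic, at B3LYP-D3(BJ)/def2-SVP in the gas phase; how far a bond has come is measured by the share made of its change in Wiberg bond order from end to end of the path. The step has a barrier of 11.2 kcal/mol and a reaction energy of -10.2 kcal/mol. At the saddle point C3-O6 measures 2.13 Å (bond order 0.33) and C4-S7 measures 2.48 Å (bond order 0.33).

46%: so far, on the mean, the two forming and breaking bonds have come at the saddle point; over 43 steps of the class, computed alike, the median is 45%, and the middle eight tenths run from 39% to 48%: this step lies inside that span. These steps split at their median reaction energy, -10.6 kcal/mol: the more downhill half has its saddle points at a median of 42%, the other half at 47%: in this class the bonds have come less far at the saddle points of the more downhill steps; this step is of the less downhill half. The 116 classes computed alike, cut in three by their median reaction energies: in the most downhill third (-107.7 kcal/mol to -31.9 kcal/mol) the classes' saddle points lie at a median of 27%, in the middle third at 40%, in the third at the uphill end (-6.0 kcal/mol to +37.8 kcal/mol) at 51%; this step's class, at -10.6 kcal/mol, is of the middle third; for related steps textbooks know this direction, the more downhill the earlier the saddle point, as the Hammond postulate. Within 6 points of the median of this step's class: there lie eight of ten or more of its steps, and so much a next step of the class has to allow for; less far the more downhill that next step is. The def2-SVP basis is too small for the bonds of oxidised sulfur. On the same geometries the more reliable ωB97M-V/def2-TZVP gives this step a barrier of 23.5 kcal/mol and a reaction energy of -0.3 kcal/mol. At ωB97M-V/def2-TZVP the median reaction energy for this step's class would be about -2 kcal/mol in place of -10.6 kcal/mol. By experiment, the equilibrium between an allylic sulfoxide and its sulfenate usually lies on the side of the sulfoxide.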